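`[CH:5]#[N+:2][CH2-:8].C=CC[CH:9]=[CH2:1]>>C=CC[C@H:9]1[CH:5]=[N:2][CH2:8][CH2:1]1`

`[CH:5]#[N+:2][CH2-:8].N#CC[CH:9]=[CH2:1]>>N#CC[C@H:9]1[CH:5]=[N:2][CH2:8][CH2:1]1`

Each of the two reactions drawn here, read from left to right, is a 1,3-dipolar cycloaddition of a nitrile ylide to an alkene.

What stays the same in the allyl member and the cyanomethyl member is the nitrile ylide `[CH:5]#[N+:2][CH2-:8]`, with a positive charge drawn on N2, a negative charge on the methylene carbon C8, and a triple bond from N2 to C5, which bears one hydrogen. Also shared is the reacting unit of the alkene, C9 double-bonded to the terminal methylene carbon C1. In both reactions C5-C9 and C8-C1 form, no bond breaks, and C9-C1 drops to a single bond. The triple bond at N2 becomes a double bond. The one group that is changed sits on C9, an atom that gains a bond: an allyl group in the allyl member, a cyanomethyl group in the cyanomethyl member. Each product is a five-membered ring with one nitrogen and one carbon-nitrogen double bond. The changed group stays on C9 as a ring substituent, with its terminal double bond in the allyl member and its cyano group in the cyanomethyl member remaining as drawn.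

A barrier means, for both members, the height above the separated molecules; the kind of energy and the medium stay the same throughout: electronic energy, in the gas phase; which barrier is the lower is said only for gaps over 1.0 kcal/mol; each structure is the one optimised at B3LYP-D3(BJ)/def2-SVP, whatever the level of its energy. At B3LYP-D3(BJ)/def2-SVP, the allyl member has a barrier of 5.5 kcal/mol and the cyanomethyl member one of 2.4 kcal/mol: the cyanomethyl member has the lower barrier, by 3.1 kcal/mol. At B3LYP-D3(BJ)/def2-TZVP one finds a barrier of 7.1 kcal/mol for the allyl member and of 4.0 kcal/mol for the cyanomethyl member: the cyanomethyl member has the lower barrier, by 3.1 kcal/mol. The allyl member's barrier moves by +1.6 kcal/mol from B3LYP-D3(BJ)/def2-SVP to B3LYP-D3(BJ)/def2-TZVP, the cyanomethyl member's by +1.6 kcal/mol; the gap, the cyanomethyl member's barrier less the allyl member's, stays at -3.1 kcal/mol: unchanged to the tenth. For the 84 pairs counted in this class, which 96 reactions make up, the sizes of the moves have these medians: 1.8 kcal/mol for a barrier, 0.2 kcal/mol for a gap; for eight of ten gaps the move is 0.6 kcal/mol or less; of the 57 pairs whose gap is called at B3LYP-D3(BJ)/def2-SVP, the order at B3LYP-D3(BJ)/def2-TZVP is the same in 55, the reverse in none and too close to call in 2; this pair is among those counted. If a further pair of this class is in question, the gap at B3LYP-D3(BJ)/def2-TZVP is estimated as the gap at B3LYP-D3(BJ)/def2-SVP, plus or minus 0.6 kcal/mol in eight cases of ten; a barrier by itself moves by 1.8 kcal/mol in the median, at least twice as far as a gap (0.2 kcal/mol); what is counted is what the change of level does to a pair's gap, not the error of either level. Worked on this pair: a move of 0.0 kcal/mol, within the allowance of 0.6 kcal/mol; and the order stands: the lower barrier is the cyanomethyl member's at B3LYP-D3(BJ)/def2-SVP and at B3LYP-D3(BJ)/def2-TZVP.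

How often such an estimate holds was counted on some computed cases of the class; for further cases it may hold less often.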